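`CO/[CH:7]=[CH:9]\[CH:4]=[CH2:3].O=C1OC[CH:1]=[CH:8]1>>CO[C@H:7]1[CH:9]=[CH:4][CH2:3][C@@H:8]2C(=O)OC[C@H:1]12`

`Cl/[CH:7]=[CH:9]\[CH:4]=[CH2:3].O=C1OC[CH:1]=[CH:8]1>>O=C1OC[C@H:1]2[C@H:7](Cl)[CH:9]=[CH:4][CH2:3][C@@H:8]12`

The two reactions drawn here belong to one class: read from left to right, each is a Diels-Alder reaction.

Both the methoxy member and the chloro member share one dienophile, a five-membered unsaturated lactone whose ring double bond C8-C1 carries C8 on the carbonyl carbon and C1 on the ring methylene, the carbon attached to the ring oxygen. Both also share a four-carbon diene chain, C7, C9, C4, C3, with double bonds C9-C7 and C3-C4 and a terminal methylene at C3. Two bonds form in each reaction: C3-C8 and C7-C1. No bond breaks; C3-C4, C9-C7 and C8-C1 each drop to a single bond, and C4-C9 rises to a double bond. The one group that is changed sits on C7, a diene terminus and an atom that gains a bond: a methoxy group, attached through oxygen, in the methoxy member, and a chlorine atom in the chloro member. Each product is a bicyclic lactone: a new six-membered carbocycle, with its double bond at C4-C9, shares C8-C1 with the five-membered lactone ring, and C7 in that carbocycle bears the changed group, next to the ring-fusion atom C1.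

Each structure is the one optimised at B3LYP-D3(BJ)/def2-SVP, whatever the level of its energy; electronic energy and the gas phase apply to every barrier here; a barrier means, for both members, the height above the separated molecules; gaps of 1.0 kcal/mol or less are left uncalled. At B3LYP-D3(BJ)/def2-SVP, the methoxy member has a barrier of 16.6 kcal/mol and the chloro member one of 17.7 kcal/mol; the methoxy member's is the lower by 1.1 kcal/mol. The methoxy member's barrier stands at 23.4 kcal/mol and the chloro member's at 24.9 kcal/mol at ωB97M-V/def2-TZVP, a gap of 1.5 kcal/mol with the methoxy member as the lower. Going from B3LYP-D3(BJ)/def2-SVP to ωB97M-V/def2-TZVP, the barrier of the methoxy member moves by +6.8 kcal/mol, that of the chloro member by +7.2 kcal/mol; the gap between the two, counted as the chloro member's barrier less the methoxy member's, changes from +1.1 kcal/mol to +1.5 kcal/mol, by 0.4 kcal/mol. Over 3,504 counted pairs, made of 3,747 reactions of this class, by size, the median move is 6.8 kcal/mol for a barrier and 0.4 kcal/mol for a gap, and eight gaps of ten move by 0.8 kcal/mol or less; of the 2,050 pairs whose gap is called at B3LYP-D3(BJ)/def2-SVP, the order at ωB97M-V/def2-TZVP is the same in 1,708, the reverse in 3 and too close to call in 339; this pair is one of those counted. Turning to a further pair of the class, take the gap at B3LYP-D3(BJ)/def2-SVP as the estimate of the gap at ωB97M-V/def2-TZVP, usually to within 0.8 kcal/mol; against a gap's 0.4 kcal/mol, a barrier's own median move is 6.8 kcal/mol: twice as much or more; these numbers leave aside how near either level comes to the truth. Here the gap moves by 0.4 kcal/mol, which is within the allowance of 0.8 kcal/mol; and the order stands: the lower barrier is the methoxy member's at B3LYP-D3(BJ)/def2-SVP and at ωB97M-V/def2-TZVP.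

How often such an estimate holds was counted on some computed cases of the class; for further cases it may hold less often.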